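Trust the drawing and nothing past it. The step as drawn is `C1CC[S:6]C1.CCC[CH2:9][Cl:8]>>CCC[CH2:9][S+:6]1CCCC1.[Cl-:8]`. On the left, S6 is the sulfur of a saturated five-membered ring, with a methylene carbon on either side and no formal charge. The ring holds four carbons and S6, and those carbons carry only hydrogen. C9 is the methylene end of a butyl chain: it carries two hydrogens, a propyl group and Cl8, and nothing else. The chain is unbranched, and its three other carbons carry only hydrogen. On the right, S6 holds three carbons, the two of the ring and C9, and has a formal positive charge, while Cl8 stands alone with a formal negative charge. The ring is still five-membered there, and the butyl chain is whole. So two bonds change: S6-C9 forms and C9-Cl8 breaks. None of the ring bonds and none of the bonds along the chain stands among them.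

As drawn, from left to right, this step is a bimolecular alkylation of a sulfide by an alkyl halide to a sulfonium salt.

The drawing stops at connectivity and formal charges; distances and energies belong to the calculation. For the heights, barriers are counted from the complex of the two partners; the geometries were optimised in that medium too; unless something else is named they are given in electronic energy, in a conductor-like polarizable continuum model of acetonitrile, at B3LYP-D3(BJ)/ma-def2-SVP (with p functions on hydrogen). By bond order is meant the Wiberg bond order in the IAO basis.

S6 and C9 are the atoms to test: how far apart do they stand near the opening of the stretch in which the bonds change, and what is left of C9-Cl8 there? At 1% of the stretch of the path in which the bonds change the electronic energy at B3LYP-D3(BJ)/ma-def2-SVP (with p functions on hydrogen) in a conductor-like polarizable continuum model of acetonitrile is 5.7 kcal/mol above the complex of the two partners, with S6-C9 at 2.98 Å (bond order 0.04), C9-Cl8 at 1.94 Å (0.87).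

Keep an eye on C9, the one atom that S6-C9 and C9-Cl8 share. Where does the transition state lie? The transition state comes at 45% of the stretch of the path in which the bonds change. How far have the bond changes come at that point? Judged by how far the bond changes have come, the transition state is central. And how high does it stand? The calculation gives a 15.7 kcal/mol barrier in electronic energy above the complex of the two partners at B3LYP-D3(BJ)/ma-def2-SVP (with p functions on hydrogen) in a conductor-like polarizable continuum model of acetonitrile. Beside it stands a 23.3 kcal/mol barrier in electronic energy above the complex of the two partners at ωB97M-V/def2-TZVP//B3LYP-D3(BJ)/ma-def2-SVP (with p functions on hydrogen) in a conductor-like polarizable continuum model of acetonitrile. The path has a single stage.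

Now back to the atoms S6, C9 and Cl8: what lengths and bond orders do S6-C9 and C9-Cl8 show at the next point along the stretch? At 49% of the stretch of the path in which the bonds change the electronic energy at B3LYP-D3(BJ)/ma-def2-SVP (with p functions on hydrogen) in a conductor-like polarizable continuum model of acetonitrile is 15.5 kcal/mol above the complex of the two partners, with S6-C9 at 2.51 Å (bond order 0.41), C9-Cl8 at 2.45 Å (0.37). At 49% of that stretch the path is not yet at its end: the energy there lies 25.6 kcal/mol above the minimum at the product end of the path. The step has a reaction energy in electronic energy between the minima at the two ends of the path at B3LYP-D3(BJ)/ma-def2-SVP (with p functions on hydrogen) in a conductor-like polarizable continuum model of acetonitrile that comes to -10.1 kcal/mol.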